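Before any calculation, a forecaster had the drawn structures in front of it, along with the level, the medium and the bonds that change, and it had no number from the calculation. The reaction as drawn is `C[N+:7](=[CH2:2])[N-:4]C(=O)C(F)(F)F.C/[CH:8]=[CH:5]\CC#N>>C[N:7]1[CH2:2][C@H:8](C)[C@H:5](CC#N)[N:4]1C(=O)C(F)(F)F`. The step drawn here, read from left to right, is a 1,3-dipolar cycloaddition of an azomethine imine to an alkene. Partner A is `[CH2:2]=[N+:7](C)[N-:4]C(=O)C(F)(F)F`, which bears C2, N4 and N7, and partner B is `C/[CH:8]=[CH:5]\CC#N`, which bears C5 and C8. In partner A, N7 carries a methyl group and a formal positive charge and is double-bonded to C2, while N4 carries a formal negative charge and the trifluoroacetyl group. In partner B, C8 carries a methyl group, C5 carries a cyanomethyl group, and the two carbons are joined by a cis double bond. The new bonds are C2-C8 and N4-C5, C2-N7 drops to a single bond, and C8-C5 drops to a single bond. The product is a five-membered ring with two neighbouring nitrogens. The transition state in question is the exo one.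

The forecaster reasoned that the trifluoroacetyl group would withdraw strongly from N4 and that this would lower the highest occupied orbital of partner A. It reasoned that partner A would then be a poor nucleophile. The alkene was thought to be essentially unactivated. The remote cyano group was thought to exert only a weak pull. The forecaster argued that the cis substituents should add a further cost by bending out of plane. It concluded that this mismatched pairing should pay for all of that in the barrier. The forecaster mistook C2 for the more nucleophilic end of the dipole, which in an azomethine imine is the terminal nitrogen, N4. It reasoned that C8 would be the alkene carbon best able to accept an incipient positive charge. The forecaster concluded that C2-C8 should be the shorter forming bond and that N4-C5 should stay longer at the deactivated acylated nitrogen. It reasoned that both distances would remain beyond bonding while substantial bond formation would still be needed. The forecaster concluded that the transition state should be central.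

The frontier orbitals open the computed account. The calculation places the HOMO of partner A at -6.7 eV at B3LYP-D3(BJ)/def2-SVP and the LUMO of partner A at -2.4 eV at B3LYP-D3(BJ)/def2-SVP. Partner B comes with the HOMO of partner B at -7.4 eV at B3LYP-D3(BJ)/def2-SVP and the LUMO of partner B at -0.2 eV at B3LYP-D3(BJ)/def2-SVP. The gap from the HOMO of partner B to the LUMO of partner A at B3LYP-D3(BJ)/def2-SVP, 5.0 eV, is smaller than the gap from the HOMO of partner A to the LUMO of partner B at B3LYP-D3(BJ)/def2-SVP, 6.5 eV.

Energies come next. What follows is electronic energy at ωB97M-V/def2-TZVP on geometries from B3LYP-D3(BJ)/def2-SVP in the gas phase, with each barrier counted from the complex of the two partners, wherever nothing else is named. The path runs in one stage. Across the step, the calculation arrives at a -33.9 kcal/mol reaction energy at ωB97M-V/def2-TZVP//B3LYP-D3(BJ)/def2-SVP in the gas phase, in electronic energy, between the minima at the two ends of the path. How high is the climb to the saddle point? Keeping the structures of the saddle point and of the minima on both sides as B3LYP-D3(BJ)/def2-SVP gave them, the barrier in electronic energy above the complex of the two partners in the gas phase is 11.6 kcal/mol at B3LYP-D3(BJ)/def2-SVP, 12.1 kcal/mol at B3LYP-D3(BJ)/6-31G(d), 16.7 kcal/mol at ωB97X-D/6-311+G(d,p), 17.6 kcal/mol at ωB97X-D/def2-TZVP and 17.1 kcal/mol at ωB97M-V/def2-TZVP. The blind forecast of 27.5 kcal/mol for the barrier in electronic energy above the complex of the two partners at ωB97M-V/def2-TZVP//B3LYP-D3(BJ)/def2-SVP in the gas phase proved 10.4 kcal/mol too high.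

The optimised saddle point has C2-C8 measuring 2.12 Å at the transition state. The forecast of 2.22 Å for C2-C8 proved 0.10 Å too long, which counts as a hit. For the other forming bond, the same structure has N4-C5 measuring 2.33 Å. The forecast of 2.48 Å for N4-C5 proved 0.15 Å too long, which counts as a hit. The finished ring then has C2-C8 measuring 1.54 Å at the product end of the path and N4-C5 measuring 1.48 Å. The saddle point carries a single imaginary frequency of 331i cm-1. Of the stretching of the two forming bonds in the imaginary mode, C2-C8 makes up 80%, and of the stretching of the two forming bonds in the imaginary mode, N4-C5 makes up 20%.

Electron counts give the remaining view of this structure. Charges are IAO charges and bond orders are Wiberg bond orders in the IAO basis, at B3LYP-D3(BJ)/def2-SVP. Partner B has given up 0.06 e of charge at the transition state, and partner A has taken up 0.06 e of charge at the transition state. The forming bonds stand with a C2-C8 bond order of 0.41 at the transition state and an N4-C5 bond order of 0.26. The bonds drawn double in the partners stand with a C2-N7 bond order of 1.37 and a C8-C5 bond order of 1.50. C2-C8 has covered 41% of the way to its product bond order, and N4-C5 has covered 27% of the way to its product bond order. On average the two forming bonds stand at 34% of their change in bond order. The blind forecast that the transition state would be central does not hold: the saddle point is early.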